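You have two small molecules in front of you, and the groups on their reacting atoms can be read straight off the drawing: `[H]/[N:4]=[C:1](/C)N.[H]/N=[C:7](/N)[N:9](C)C>>[H]/N=[C:7](/N)[C:1](C)(N)[NH:4][N:9](C)C`. The bonds that change in this step: a carbon-carbon bond forms, a nitrogen-nitrogen bond forms, a carbon-nitrogen bond breaks and a carbon-nitrogen double bond becomes a single bond; the members of its class, steps that start from two molecules, drawn from a public data set and recomputed here, share this pattern. Membership goes by the changing bonds and by which of them share an atom, not by what else the molecules bear; the largest member has 10 non-hydrogen atoms.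

What sits on C1? In the amidine `[H]/[N:4]=[C:1](/C)N`, C1 carries a methyl group and an amino group, and its double bond runs to N4, which bears one hydrogen. And on C7? In the guanidine `[H]/N=[C:7](/N)[N:9](C)C`, C7 carries an imino group and an amino group, and its third neighbour is N9, a nitrogen with two methyl groups on it. Now pair up the labelled atoms. C7-C1 forms, joining the central carbon of the guanidine to the central carbon of the amidine. N9-C7 breaks, and the dimethylamino nitrogen parts from the guanidine carbon. N9-N4 forms, giving that same nitrogen a new partner on the amidine side. C1-N4 drops to a single bond. How many atoms are in play at the saddle point? Four: C7, C1, N4 and N9 make up a ring of four atoms there. What is new in the product `[H]/N=[C:7](/N)[C:1](C)(N)[NH:4][N:9](C)C`? C1 is now a saturated carbon bearing the methyl group, the amino group, N4 and C7, and N4 bears its hydrogen, C1 and N9.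

On geometries from B3LYP-D3(BJ)/def2-SVP throughout: electronic energies in the gas phase, with barriers from the separated molecules. Between B3LYP-D3(BJ)/def2-SVP and ωB97M-V/def2-TZVP this step's barrier moves by +6.8 kcal/mol: from 86.5 kcal/mol to 93.3 kcal/mol. Over 44 steps of the class, computed alike, that change has a median of +6.7 kcal/mol; its middle eight tenths run from +4.8 kcal/mol to +9.7 kcal/mol: this step lies inside that span. For a next step of this class computed alike, add the class's median to its barrier at B3LYP-D3(BJ)/def2-SVP and allow 3.0 kcal/mol either way for the barrier at ωB97M-V/def2-TZVP: it held in eight of ten or more of these steps. This step's own barriers, 86.5 kcal/mol at B3LYP-D3(BJ)/def2-SVP and 93.3 kcal/mol at ωB97M-V/def2-TZVP, differ by 6.8 kcal/mol; adding the median gives 93.2 kcal/mol and leaves 0.1 kcal/mol: within the allowance. This step is one of the 44 steps counted.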